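`C=[CH:7]/[C:5]([O-])=[N:4]\[NH+:8]=[CH2:1]`

Student: How high is the barrier when the vinyl carbon C7 moves from C5 to C1 in `C=[CH:7]/[C:5]([O-])=[N:4]\[NH+:8]=[CH2:1]`, and what does the transition state look like?

Tutor: Let us start where somebody with only the drawn structures would start. The forecaster thought of the step as a transfer inside one molecule, in which C7 would leave one end of a short chain and arrive at the other. As drawn, C5 is joined to N4, N4 to N8, and N8 to C1. The bond C7-C5 breaks and the bond C1-C7 forms, and the product is `C=[CH:7][CH2:1][NH:8][N:4]=[C:5]=O`. The reactant carries a negative formal charge on its oxygen and a positive one on N8, and the product carries none.

The forecaster reasoned that the anionic oxygen should push the cleavage at C5 along. It reasoned that the cumulated unit growing at C5 would pull in the same direction. For that bond it therefore expected a marked stretch at the saddle point. The forecaster argued that the cyclic arrangement would keep the two carbon atoms of the new bond apart, so the new bond should still be long there. On the height of the climb, the forecaster judged that the cyclic geometry would add to the cost, while the disappearance of the charges should hold it at a moderate level. The transition state itself was expected to lie midway between the two ends.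

Now to the calculation, geometry before energy. The optimised saddle point has C1-C7 measuring 1.89 Å at the transition state. For this new bond, the forecast of 2.30 Å for C1-C7 is 0.41 Å longer than the calculated value. The bond that is given up comes next: the same structure has C7-C5 measuring 1.65 Å. The forecast of 2.05 Å for C7-C5 is 0.40 Å longer than the calculated value.

Lengths alone do not tell how far each bond has travelled, and for that we turn to bond orders. A word on terms: by bond order is meant the Wiberg bond order in the IAO basis, by charge the IAO charge, at B3LYP-D3(BJ)/def2-SVP. On that scale C1-C7 has covered 52% of the way to its product bond order at the transition state, and C7-C5 has covered 24% of the way to its product bond order. Across both, the two forming and breaking bonds have made 38% of their change in bond order on average. Regarding the place of the saddle point on the path, the blind forecast that the transition state would be central does not hold: the transition state is early.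

That leaves your question about the height. The convention is this: barriers are counted from the minimum at the reactant end of the path; unless something else is named they are given in electronic energy, in the gas phase, at ωB97M-V/def2-TZVP//B3LYP-D3(BJ)/def2-SVP. The computed path has a barrier in electronic energy above the minimum at the reactant end of the path at ωB97M-V/def2-TZVP//B3LYP-D3(BJ)/def2-SVP in the gas phase that comes to 26.1 kcal/mol. Set against that number, the blind forecast of 21.0 kcal/mol for the barrier in electronic energy above the minimum at the reactant end of the path at ωB97M-V/def2-TZVP//B3LYP-D3(BJ)/def2-SVP in the gas phase lies 5.1 kcal/mol under the calculated value.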